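Which of the two new bonds changes first when these two molecules join, and what does the joining cost? The step as drawn is `CC(=O)[C:9]#[N+:7][O-:3].Clc1cccc([C:6]#[N:4])c1>>CC(=O)[c:9]1[n:7][o:3][c:6](-c2cccc(Cl)c2)[n:4]1`. As drawn, from left to right, this step is a 1,3-dipolar cycloaddition of a nitrile oxide to a cyano group. Partner A is `CC(=O)[C:9]#[N+:7][O-:3]`, which bears O3, N7 and C9, and partner B is `[N:4]#[C:6]c1cccc(Cl)c1`, which bears N4 and C6. In partner A, C9 carries the acetyl group and is drawn with a triple bond to N7; N7 bears the positive formal charge and O3 the negative one. In partner B, C6 carries the chlorophenyl ring and is drawn with a triple bond to N4. The new bonds are C9-N4 and O3-C6. The product is drawn with a ring of five atoms, and it keeps the acetyl group and the chlorophenyl ring as substituents. That ring takes in O3, N7, C9, N4 and C6, and N7-O3, C9-N7 and N4-C6 stay inside it.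

How long are the new contacts when the two partners pass the saddle point? The optimised structure has lengths of 2.00 Å for C9-N4 and 2.35 Å for O3-C6 at the transition state. The ring of the product has C9-N4 measuring 1.37 Å at the product end of the path and O3-C6 measuring 1.35 Å. How far has each new bond come, and what has happened to the bonds that the partners bring along? By bond order is meant the Wiberg bond order in the IAO basis, at B3LYP-D3(BJ)/def2-SVP. The bond order of C9-N4 at the transition state, 0.34, is larger than that of O3-C6, 0.18. In terms of progress, C9-N4 has made 27% of its change in bond order at the transition state, and O3-C6 has made 16% of its change in bond order. On average the two forming bonds stand at 22% of their change in bond order, and this is an early transition state. Among the bonds of the partners, the same structure has a bond order of 1.41 for N7-O3 at the transition state, a bond order of 2.04 for C9-N7 and a bond order of 2.56 for N4-C6. As for the sequence, along the path C9-N4 changes before O3-C6, and along the path the bonds change in one stage.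

Which orbital pair lies closer in energy across the two partners? The gap from the HOMO of partner B to the LUMO of partner A at B3LYP-D3(BJ)/def2-SVP, 5.1 eV, is smaller than the gap from the HOMO of partner A to the LUMO of partner B at B3LYP-D3(BJ)/def2-SVP, 5.7 eV. What does it cost to bend each partner into this shape? Here the level is ωB97M-V/def2-TZVP//B3LYP-D3(BJ)/def2-SVP in the gas phase, energies are told in free energy (harmonic, 1 M) and a barrier is measured from the complex of the two partners, save where something else is named. The electronic distortion energy of partner A at B3LYP-D3(BJ)/def2-SVP in the gas phase, 20.3 kcal/mol, is larger than that of partner B, 3.6 kcal/mol. Against this stands an electronic interaction energy of -15.8 kcal/mol between the two distorted partners at the transition state at B3LYP-D3(BJ)/def2-SVP in the gas phase. The 20.3 kcal/mol of electronic energy to distort partner A, the 3.6 kcal/mol of electronic energy to distort partner B and the electronic interaction energy of -15.8 kcal/mol between them add up to the barrier of 8.1 kcal/mol in electronic energy above the separated molecules at B3LYP-D3(BJ)/def2-SVP in the gas phase. How high is the climb in free energy? The calculation gives a barrier of 22.9 kcal/mol at ωB97M-V/def2-TZVP//B3LYP-D3(BJ)/def2-SVP in the gas phase, in free energy (harmonic, 1 M), above the complex of the two partners. Where does the step end? The computed path closes with a reaction energy of -44.8 kcal/mol at ωB97M-V/def2-TZVP//B3LYP-D3(BJ)/def2-SVP in the gas phase, in free energy (harmonic, 1 M), between the minima at the two ends of the path.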